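All right, let us read the drawing. The reaction on the board is `[H]/N=C(/C)[CH2:3][N+:6]#[C-:9]>>[H]/N=C(/C)[CH2:3][C:9]#[N:6]`. On the left, C3 is a methylene carbon that carries two groups: the isocyano group, attached through N6 with C9 at its outer end, and an imine carbon that bears a methyl group and a double bond to a nitrogen with one hydrogen. N6 has a formal plus charge, C9 has a formal minus charge, and a triple bond joins the two. On the right, the same methylene carbon carries a cyano group, now attached through C9 with N6 at the outer end, and the formal charges are gone. The imine and the methyl group are drawn alike on both sides.

Two bonds change, then: C3-C9 forms and C3-N6 breaks. C3 is the atom they share, and N6 and C9 are joined to each other on both sides.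

That leaves a short list of questions. How high is the barrier for this move? Where along the path does the transition state lie? How many stages does the path have? At what point is each of the two bonds half changed?

We fix our terms here: energies are given in electronic energy at B3LYP-D3(BJ)/def2-SVP in the gas phase, unless something else is named, and a barrier is counted from the minimum at the reactant end of the path. In the same way, bond orders are Wiberg bond orders in the IAO basis.

Take a point on the climb and look at the two distances at C3, the one to C9 and the one to N6. At 24% of the stretch of the path in which the bonds change the electronic energy at B3LYP-D3(BJ)/def2-SVP in the gas phase is 32.0 kcal/mol above the minimum at the reactant end of the path, with C3-C9 at 2.09 Å (bond order 0.17), C3-N6 at 1.59 Å (0.80).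

Next we look at the top of the climb. How high is it? The calculation gives a barrier of 42.6 kcal/mol in electronic energy above the minimum at the reactant end of the path at B3LYP-D3(BJ)/def2-SVP in the gas phase, with a barrier of 37.3 kcal/mol in electronic energy above the minimum at the reactant end of the path at ωB97M-V/def2-TZVP//B3LYP-D3(BJ)/def2-SVP in the gas phase right beside it.

Where does that top stand on the path? The transition state lies at 54% of the stretch of the path in which the bonds change, and judged by how far the bond changes have come, the transition state is central.

How many stages are there on the way? The path has a single stage.

Now each bond on its own: where does each one reach the midpoint of its change? C3-C9 is half changed at 56% of the stretch of the path in which the bonds change, and C3-N6 is half changed at 50% of that stretch.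

We go past the top and look at the same two distances at C3 once more. At 97% of the stretch of the path in which the bonds change the electronic energy at B3LYP-D3(BJ)/def2-SVP in the gas phase is 18.8 kcal/mol above the minimum at the reactant end of the path, with C3-C9 at 1.54 Å (bond order 0.96), C3-N6 at 2.24 Å (0.06). The point at 97% of that stretch is not the path's end: its energy stands 39.6 kcal/mol above the minimum at the product end of the path. The whole step has a -20.8 kcal/mol reaction energy in electronic energy between the minima at the two ends of the path at B3LYP-D3(BJ)/def2-SVP in the gas phase.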